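`[CH:3]#[N+:8][S-:7].C[C:2](C)=[CH:6]c1c(F)c(F)c(F)c(F)c1F>>C[C:2]1(C)[CH:3]=[N:8][S:7][C@@H:6]1c1c(F)c(F)c(F)c(F)c1F`

`[CH:3]#[N+:8][S-:7].C[C:2](C)=[CH:6]c1ncco1>>C[C:2]1(C)[CH:3]=[N:8][S:7][C@@H:6]1c1ncco1`

Taken from left to right as drawn, the one reaction is a 1,3-dipolar cycloaddition of a nitrile sulfide to an alkene and so is the other.

The pentafluorophenyl member and the oxazol-2-yl member differ in one group, the one on C6: in the pentafluorophenyl member a six-carbon ring bearing five fluorine atoms, in the oxazol-2-yl member a five-membered ring holding one nitrogen and one oxygen, bonded to C6 through the ring carbon that lies between those two atoms. On the left-hand side of each reaction stand two molecules. One is common to both members: the nitrile sulfide, a chain of C3, N8 and S7 with a hydrogen on C3, a triple bond C3-N8, a positive formal charge on N8 and a negative one on S7. The other is an alkene with the double bond C2-C6, two methyl groups on C2, and on C6 one hydrogen and the varied group. On the right-hand side of each reaction stands one molecule, a five-membered ring of C2, C3, N8, S7 and C6, with no formal charges. Two bonds form: C3-C2 and S7-C6. C2-C6 drops to a single bond, and C3-N8 is a double bond on the right-hand side. No bond between two atoms is gone. The varied group sits directly on C6, an atom whose bonds change: on the alkene carbon on the left-hand side, on the ring carbon bonded to S7 and C2 on the right-hand side.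

A difference of 1.0 kcal/mol or less is too close to call; above that, the lower reaction energy is the more negative or less positive one; both reaction energies are defined alike: the difference between the separate, relaxed molecules of the two sides, with the left-hand side subtracted; the level B3LYP-D3(BJ)/def2-SVP and electronic energy are common to the four reaction energies; in the solvent model no structure is relaxed again: reactants and products stand as optimised in the gas phase.

The pentafluorophenyl member's reaction energy in the gas phase amounts to -42.0 kcal/mol, the oxazol-2-yl member's to -38.7 kcal/mol, so that the pentafluorophenyl member lies 3.3 kcal/mol lower.

The pentafluorophenyl member has a reaction energy of -41.0 kcal/mol in a conductor-like polarizable continuum model of toluene, the oxazol-2-yl member one of -38.0 kcal/mol: the pentafluorophenyl member is lower in reaction energy by 3.0 kcal/mol.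

Run the oxazol-2-yl member's reaction forwards and the pentafluorophenyl member's backwards, on paper: the energy of that exchange is the oxazol-2-yl member's reaction energy less the pentafluorophenyl member's.

On going from the gas phase to the conductor-like model of toluene the reaction energy of the pentafluorophenyl member shifts by +1.0 kcal/mol, the one of the oxazol-2-yl member by +0.7 kcal/mol; that takes the difference from +3.3 kcal/mol to +3.0 kcal/mol: a change of 0.3 kcal/mol.

For this class the count runs over 1,131 pairs, which draw on 621 reactions: 0.4 kcal/mol is the median size of a difference's change, 1.4 kcal/mol that of a reaction energy's shift; in eight pairs out of ten the change is 0.8 kcal/mol or less; of 879 pairs with a lower member in the gas phase, that member is still the lower in the conductor-like model of toluene in 854, the other one in 1, and the call is too close in 24; that count includes this pair.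

If the pair is a new one of this class, carry the difference in the gas phase over unchanged; eight times out of ten the difference in the conductor-like model of toluene lies within 0.8 kcal/mol of that; in 854 of the 879 ranked pairs the lower member stays the same; the 0.4 kcal/mol of a difference compares with 1.4 kcal/mol for a reaction energy on its own: at least double; the 0.8 kcal/mol reflects how the differences scatter, not how accurate the continuum model is.

Held against that rule, this pair's difference changes by 0.3 kcal/mol, within the rule's 0.8 kcal/mol; in the gas phase as in the conductor-like model of toluene, the lower reaction energy belongs to the pentafluorophenyl member.

How often such an estimate holds was counted on some computed cases of the class; for further cases it may hold less often.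

With the geometries unchanged, a better level, ωB97M-V/def2-TZVP, gives gas-phase reaction energies of -49.0 kcal/mol for the pentafluorophenyl member and -48.2 kcal/mol for the oxazol-2-yl member. By those values the two reaction energies are too close to rank. In toluene, by the same solvent shifts as above, they become -48.0 kcal/mol for the pentafluorophenyl member and -47.5 kcal/mol for the oxazol-2-yl member, so there the two reaction energies are too close to rank.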